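`O=[N+]([O-])c1cccc([C@H:9]2[CH:4]=[CH:3][CH2:2][S@@:1](=O)[O:5]2)c1>>O=[N+]([O-])c1cccc(/[CH:9]=[CH:4]/[CH:3]=[CH2:2])c1.O=[S:1]=[O:5]`

`CC(=O)[C@@H:9]1[CH:4]=[CH:3][CH2:2][S@:1](=O)[O:5]1>>CC(=O)/[CH:9]=[CH:4]/[CH:3]=[CH2:2].O=[S:1]=[O:5]`

The two reactions drawn here belong to one class: read from left to right, each is a retro-hetero-Diels-Alder loss of sulfur dioxide from a sultine to a diene.

Both starting materials are built on one core, a six-membered ring holding S1, C2, C3, C4, C9 and O5. Going round it, S1 is bonded to the methylene carbon C2, C2 to C3, C3 to C4 by a double bond, C4 to C9, C9 to O5, and O5 back to S1. Sulfur also carries one oxygen outside the ring.

In both the 3-nitrophenyl member and the acetyl member, two bonds of this ring break: C2-S1 and C9-O5. Along the carbon chain, C3-C4 drops to a single bond, while C2-C3 and C4-C9 each rise to a double bond. At sulfur, O5-S1 rises to a double bond.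

The one group that is changed stands on C9, directly on an atom that loses a ring bond. In the 3-nitrophenyl member, C9 carries a benzene ring attached through one of its carbons, with a nitro group meta to that carbon. In the acetyl member, C9 carries a carbonyl group attached through its carbon, with a methyl group on the other side of that carbon.

Each reaction gives two molecules. One is sulfur dioxide, made of S1, O5 and the oxygen that sulfur carried from the start. The other is an open-chain diene running from the methylene end at C2 to C9, with the C4-C9 double bond drawn trans and each member's group still on C9.

For either member a barrier is the height above the reactant at its lowest located minimum; one set of geometries, from B3LYP-D3(BJ)/def2-SVP, serves both kinds of energy, and the harmonic frequencies come from there too; no lower barrier is named where the two lie within 1.0 kcal/mol; the level B3LYP-D3(BJ)/def2-SVP and the gas phase apply to every barrier here; the free energies are for 298.15 K, each molecule taken as an ideal gas at 1 atm.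

In electronic energy, the 3-nitrophenyl member has a barrier of 17.2 kcal/mol and the acetyl member one of 21.3 kcal/mol; the gap is 4.1 kcal/mol, and the lower barrier is the 3-nitrophenyl member's.

The 3-nitrophenyl member's barrier stands at 15.3 kcal/mol and the acetyl member's at 19.2 kcal/mol in free energy: the two lie 3.9 kcal/mol apart, and the 3-nitrophenyl member has the lower barrier.

Between electronic energy and free energy the two barriers move by -1.9 kcal/mol (the 3-nitrophenyl member) and -2.1 kcal/mol (the acetyl member); with its sign, as the acetyl member's barrier less the 3-nitrophenyl member's, the gap reads +4.1 kcal/mol and then +3.9 kcal/mol: a move of 0.2 kcal/mol.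

Across 289 counted pairs of 249 reactions in this class, a gap moves by 0.3 kcal/mol in the median where a barrier moves by 1.9 kcal/mol (sizes alone), and by 0.6 kcal/mol or less in eight pairs of ten; where the gap is called in electronic energy, in 148 pairs, the order holds in free energy in 138, turns in none and is too close to call in 10; this pair is one of those counted.

With a further pair of the class in view, the gap in free energy is usually found within 0.6 kcal/mol of the gap in electronic energy; the barriers themselves move at least twice as far: 1.9 kcal/mol in the median against 0.3 kcal/mol; these numbers are on the change of the kind of energy alone, not on how true the harmonic treatment is.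

With 0.2 kcal/mol, the move of this pair's gap lies within the allowance of 0.6 kcal/mol; and the order stands: the lower barrier is the 3-nitrophenyl member's in electronic energy and in free energy.

How often such an estimate holds was counted on some computed cases of the class; for further cases it may hold less often.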